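Let us look at what sits around the reacting atoms in `N=[C:9]=[NH:8].C[C:5](=[O:7])[OH:1]>>C[C:5]([O:7][C:9](=N)[NH2:8])=[O:1]`. C9 is the central carbon, with N8 on one side and an unlabelled nitrogen on the other, each joined to it by a double bond. C5 carries the methyl group, the doubly bonded oxygen O7 and the hydroxyl oxygen O1, and H1 sits on O1. On the right of the board, C9 holds O7, N8 and that unlabelled nitrogen, which keeps its double bond. The former H1 now sits on N8. So we must form two bonds, N8-H1 and C9-O7, and break one, O1-H1. As drawn, C5-O1 rises to a double bond, while O7-C5 and N8-C9 each drop to a single bond.

The step drawn here, read from left to right, is an addition of a carboxylic acid to a carbodiimide over a ring of six, giving the O-acylisourea.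

From these structures one would expect O7 to attack the electrophilic carbon C9 first. The forecaster reasoned that this attack would build negative charge on N8. That charge should then pull H1 across from O1, so C9-O7 should change before N8-H1. The forecaster expected one stage through one transition state, with no intermediate between the two events. It judged that the transition state would be late, since the new carbon-oxygen bond would be largely formed by then. For the barrier, the forecaster reasoned that the cyclic proton relay would avoid charge separation, but that the carbonyl oxygen would be a weak nucleophile.

Now we walk the path from the reactant end, and we need our conventions on the board. Unless something else is named, an energy here is an electronic energy at B3LYP-D3(BJ)/def2-SVP in the gas phase, and a barrier is counted from the complex of the two partners. Bond orders are Wiberg bond orders in the IAO basis and charges are IAO charges.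

Take N8-H1, C9-O7 and O1-H1 along the way: at 26% of the stretch of the path in which the bonds change the electronic energy at B3LYP-D3(BJ)/def2-SVP in the gas phase is 10.2 kcal/mol above the complex of the two partners, with N8-H1 at 1.56 Å (bond order 0.20), C9-O7 at 2.20 Å (0.10), O1-H1 at 1.02 Å (0.65).

Where does the transition state lie? The transition state lies at 51% of the stretch of the path in which the bonds change. The blind forecast that the transition state would be late does not hold: the three forming and breaking bonds have made 44% of their change in bond order at the transition state, on average: by that measure (under 40% early, over 60% late) it is central; where it lies on the way, in per cent of the stretch, is another measure.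

How high is that saddle point? The calculation gives a barrier of 20.1 kcal/mol in electronic energy above the complex of the two partners at ωB97M-V/def2-TZVP//B3LYP-D3(BJ)/def2-SVP in the gas phase. The path itself carries a barrier of 17.0 kcal/mol in electronic energy above the complex of the two partners at B3LYP-D3(BJ)/def2-SVP in the gas phase. The blind forecast of 20.0 kcal/mol for the barrier in electronic energy above the complex of the two partners at B3LYP-D3(BJ)/def2-SVP in the gas phase came out 3.0 kcal/mol too high.

Do the bonds change together or one after the other? Along the path N8-H1 and O1-H1 change together. Turning to C9-O7 and N8-H1, the blind forecast that C9-O7 would change before N8-H1 along the path has the numbers leaning against it: the bond orders early in the stretch put N8-H1 ahead, though not by enough on every measure for a firm call. As for the shape of the path, the forecast that the path would run in one stage holds: along the path the bonds change in one stage.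

Then we come back to C9-O7 and its two companions on the board: at 100% of the stretch of the path in which the bonds change the electronic energy at B3LYP-D3(BJ)/def2-SVP in the gas phase is 3.2 kcal/mol below the complex of the two partners, with N8-H1 at 1.02 Å (bond order 0.82), C9-O7 at 1.48 Å (0.86), O1-H1 at 1.75 Å (0.07).

The point at 100% of that stretch is not the path's end: its energy stands 4.3 kcal/mol above the minimum at the product end of the path. The step has a -7.5 kcal/mol reaction energy in electronic energy between the minima at the two ends of the path at B3LYP-D3(BJ)/def2-SVP in the gas phase.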